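In `CC[C:5]1(CC)[CH2:4][C:6](=O)[CH2:7]1>>CC[C:5](CC)=[CH2:7].O=[C:6]=[CH2:4]`, the ring bonds C4-C5 and C7-C6 break, C4-C6 rises to a double bond, and C5-C7 rises to a double bond. The reactant `CC[C:5]1(CC)[CH2:4][C:6](=O)[CH2:7]1` is a four-membered ring with a carbonyl group on one ring carbon and two ethyl groups on the ring carbon across from it. C5 keeps both ethyl groups and ends up in the alkene `[CH2:7]=[C:5](CC)CC`, with C7 as its methylene end. C6 keeps its oxygen and ends up, bonded to C4, in the ketene `C=C=O`. As drawn, from left to right, this step is a [2+2] cycloreversion of a cyclobutanone to a ketene and an alkene.

How high is the saddle point on this path? What becomes of that height when the same structures are handed to other levels of theory? And what energy separates the two ends of the path? A barrier is a difference between two energies, and one saddle point can carry several correct numbers, each tied to the way its energies were obtained. Here, energies are given in electronic energy at ωB97M-V/def2-TZVP//B3LYP-D3(BJ)/def2-SVP in the gas phase, unless something else is named, and a barrier is counted from the reactant at its lowest located minimum. The calculation gives the step a 49.9 kcal/mol barrier above the reactant at its lowest located minimum, in electronic energy at ωB97M-V/def2-TZVP//B3LYP-D3(BJ)/def2-SVP in the gas phase.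

The next question concerns the level of theory alone, with the structures left untouched. Keeping the structures of the saddle point and of the minima on both sides as B3LYP-D3(BJ)/def2-SVP gave them, the barrier in electronic energy above the reactant at its lowest located minimum in the gas phase is 43.6 kcal/mol at B3LYP-D3(BJ)/def2-SVP, 48.8 kcal/mol at M06-2X/6-311+G(d,p), 49.2 kcal/mol at PBE0-D3(BJ)/def2-SVP, 50.2 kcal/mol at ωB97X-D/6-311+G(d,p) and 49.9 kcal/mol at ωB97M-V/def2-TZVP. Each of these values can also be read as a shift from the value of the level that produced the geometries. For this saddle point, set against B3LYP-D3(BJ)/def2-SVP, M06-2X/6-311+G(d,p)//B3LYP-D3(BJ)/def2-SVP raises the barrier, counted from the reactant at its lowest located minimum, by 5.2 kcal/mol, both in electronic energy in the gas phase. In the same way, set against B3LYP-D3(BJ)/def2-SVP, PBE0-D3(BJ)/def2-SVP//B3LYP-D3(BJ)/def2-SVP raises the barrier, counted from the reactant at its lowest located minimum, by 5.6 kcal/mol, both in electronic energy in the gas phase. Likewise, set against B3LYP-D3(BJ)/def2-SVP, ωB97X-D/6-311+G(d,p)//B3LYP-D3(BJ)/def2-SVP raises the barrier, counted from the reactant at its lowest located minimum, by 6.6 kcal/mol, both in electronic energy in the gas phase.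

That leaves the far end of the path, where the ring has given way to the alkene and the ketene. The step has a 21.6 kcal/mol reaction energy between the minima at the two ends of the path, in electronic energy at B3LYP-D3(BJ)/def2-SVP in the gas phase. The step has a 23.2 kcal/mol reaction energy between the minima at the two ends of the path, in electronic energy at ωB97M-V/def2-TZVP//B3LYP-D3(BJ)/def2-SVP in the gas phase.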